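`N#C[C:6]1=[C:7](OC(F)(F)F)[C@@H:4]2O[C@H:5]1[CH:2]=[CH:3]2`

Start with what sits around the bonds in question. C2 and C3 carry only hydrogen and form an unsubstituted bridge, joined by a double bond. C3 is tied to the bridgehead C4, and C2 to the bridgehead C5. Each bridgehead carries one hydrogen, and the ring oxygen links the two. C7 stands next to C4 and bears a trifluoromethoxy group. C6 stands next to C5 and bears a cyano group. A double bond joins C6 and C7.

What is drawn? The step runs `N#C[C:6]1=[C:7](OC(F)(F)F)[C@@H:4]2O[C@H:5]1[CH:2]=[CH:3]2>>N#C[c:6]1[c:7](OC(F)(F)F)[cH:4]o[cH:5]1.[CH:3]#[CH:2]`.

The step drawn here, read from left to right, is a retro-Diels-Alder loss of an alkyne from a 7-oxanorbornadiene to a furan.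

Which bonds go? C4-C3 and C5-C2 break. C2 and C3 leave as the alkyne. The ring of C4, C7, C6, C5 and the oxygen remains as the furan.

How much should this cost? The forecaster reasoned that release of the bicyclic framework and formation of the furan ring would drive the step. It thought that the cost of making the alkyne would work against them. The forecaster concluded that the two sides should roughly balance, leaving the step slightly uphill on the electronic surface. For the barrier it pictured a concerted passage with both bonds stretched. The forecaster expected the height of a typical step of that sort.

How high is the saddle point? Here the level is ωB97M-V/def2-TZVP//B3LYP-D3(BJ)/def2-SVP in the gas phase, energies are told in electronic energy and a barrier is measured from the reactant at its lowest located minimum, save where something else is named. The calculation finds a barrier of 43.8 kcal/mol at ωB97M-V/def2-TZVP//B3LYP-D3(BJ)/def2-SVP in the gas phase, in electronic energy, above the reactant at its lowest located minimum. The blind forecast of 31.0 kcal/mol for the barrier in electronic energy above the reactant at its lowest located minimum at ωB97M-V/def2-TZVP//B3LYP-D3(BJ)/def2-SVP in the gas phase came out 12.8 kcal/mol too low.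

How does that height shift with the kind of energy? Zero-point energy is the vibrational energy that a molecule keeps even in its lowest state. With that term in place the step faces a barrier of 40.4 kcal/mol at ωB97M-V/def2-TZVP//B3LYP-D3(BJ)/def2-SVP in the gas phase, in electronic energy with zero-point energy, above the reactant at its lowest located minimum. Enthalpy brings a barrier of 41.0 kcal/mol at ωB97M-V/def2-TZVP//B3LYP-D3(BJ)/def2-SVP in the gas phase, in enthalpy, above the reactant at its lowest located minimum. In free energy the step has a barrier of 39.6 kcal/mol at ωB97M-V/def2-TZVP//B3LYP-D3(BJ)/def2-SVP in the gas phase, in free energy (harmonic, 1 atm), above the reactant at its lowest located minimum. Treating the low modes after Grimme yields a barrier of 39.8 kcal/mol at ωB97M-V/def2-TZVP//B3LYP-D3(BJ)/def2-SVP in the gas phase, in free energy (low modes after Grimme, 1 atm), above the reactant at its lowest located minimum. The other standard state brings a barrier of 39.6 kcal/mol at ωB97M-V/def2-TZVP//B3LYP-D3(BJ)/def2-SVP in the gas phase, in free energy (harmonic, 1 M), above the reactant at its lowest located minimum and a barrier of 39.8 kcal/mol at ωB97M-V/def2-TZVP//B3LYP-D3(BJ)/def2-SVP in the gas phase, in free energy (low modes after Grimme, 1 M), above the reactant at its lowest located minimum.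

Where does the step lead? The step shows a reaction energy of 15.2 kcal/mol at B3LYP-D3(BJ)/def2-SVP in the gas phase, in electronic energy, between the minima at the two ends of the path. It has a reaction energy of 17.4 kcal/mol at ωB97M-V/def2-TZVP//B3LYP-D3(BJ)/def2-SVP in the gas phase, in electronic energy, between the minima at the two ends of the path. The calculation also finds a reaction energy of 20.6 kcal/mol at ωB97M-V/def2-TZVP//B3LYP-D3(BJ)/def2-SVP in the gas phase, in electronic energy, between the separate, relaxed molecules of the two sides. The blind forecast of 1.0 kcal/mol for the reaction energy in electronic energy between the separate, relaxed molecules of the two sides at ωB97M-V/def2-TZVP//B3LYP-D3(BJ)/def2-SVP in the gas phase came out 19.6 kcal/mol too low.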